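`C[C:9]#[N+:6][CH-:3][C:8](C(F)(F)F)=[C:2](C)[CH3:5]>>C/[CH:9]=[N:6]/[CH:3]=[C:8](/C(F)(F)F)[C:2](C)=[CH2:5]`

`C[C:9]#[N+:6][CH-:3][C:8](C#N)=[C:2](C)[CH3:5]>>C/[CH:9]=[N:6]/[CH:3]=[C:8](/C#N)[C:2](C)=[CH2:5]`

The two reactions drawn here belong to one class: read from left to right, each is a [1,6] shift of hydrogen from a methyl group, cis to the dipole on the far carbon of the vinyl group, to the nitrile carbon of a C-vinyl nitrile ylide, giving a 2-azatriene.

The trifluoromethyl member and the cyano member differ at one place: C8 bears a trifluoromethyl group in the former and a cyano group in the latter, and the rest of the two reactants is identical. Each reactant is an open chain with a formal positive charge on N6 and a formal negative charge on C3. C9 carries a methyl group and is triply bonded to N6; N6 is bonded to C3, which bears one hydrogen; C3 is bonded to C8, and C8 is doubly bonded to C2, which carries two methyl groups. C5 is the carbon of one of those methyl groups, and H5 is one of its hydrogens. In both reactions H5-C9 forms and H5-C5 breaks. C5-C2 rises to a double bond, C8-C3 rises to a double bond, and C2-C8 drops to a single bond. The changed group sits on C8, which gains no atom and loses none. C8 is bonded to neither C5 nor C9: C2 stands between C8 and C5, and C3 and N6 stand between C8 and C9. Each product is a neutral open chain with a double bond between C9 and N6, with H5 and a methyl group on C9, and with C5 as a methylene end.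

The zero of both barriers is the reactant at its lowest located minimum; the geometries come from B3LYP-D3(BJ)/def2-SVP for both levels; the barriers are given in electronic energy, in the gas phase; two barriers that lie 1.0 kcal/mol or less apart count as too close to call.

At M06-2X/def2-TZVP the barrier is 13.0 kcal/mol for the trifluoromethyl member and 15.0 kcal/mol for the cyano member; the gap is 2.0 kcal/mol, and the lower barrier is the trifluoromethyl member's.

The trifluoromethyl member comes to a barrier of 12.1 kcal/mol at ωB97M-V/def2-TZVP, the cyano member to one of 14.0 kcal/mol, a gap of 1.9 kcal/mol with the trifluoromethyl member as the lower.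

The change from M06-2X/def2-TZVP to ωB97M-V/def2-TZVP moves the trifluoromethyl member's barrier by -0.9 kcal/mol and the cyano member's by -1.0 kcal/mol; the cyano member's barrier less the trifluoromethyl member's makes a gap of +2.0 kcal/mol before the change and of +1.9 kcal/mol after, a move of 0.1 kcal/mol.

Across 123 counted pairs of 113 reactions in this class, by size, the median move is 0.9 kcal/mol for a barrier and 0.1 kcal/mol for a gap, and eight gaps of ten move by 0.4 kcal/mol or less; taken over the 40 pairs whose gap is called at M06-2X/def2-TZVP: the same order at ωB97M-V/def2-TZVP in 38, the other order in none, too close to call in 2; this pair is among those counted.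

Turning to a further pair of the class, the gap at M06-2X/def2-TZVP stands for the gap at ωB97M-V/def2-TZVP, give or take 0.4 kcal/mol in eight cases of ten; against a gap's 0.1 kcal/mol, a barrier's own median move is 0.9 kcal/mol: twice as much or more; these numbers are on the change of level alone, not on how true either level is.

With 0.1 kcal/mol, the move of this pair's gap lies within the allowance of 0.4 kcal/mol; the pair's order holds: the trifluoromethyl member has the lower barrier at M06-2X/def2-TZVP and at ωB97M-V/def2-TZVP.

How often such an estimate holds was counted on some computed cases of the class; for further cases it may hold less often.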